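`FC(F)(Oc1cc(ccc1)C(=O)[N:1](C)[C@H:7]1[CH2:4][C@H:3]([CH2:8][CH2:2][CH2:5]1)[C:6](=O)Nc1c(C)ncn1C)F`

Every bond stays in place across this step, as do the configurations at C3 and C7, and one drawing serves both ends: `FC(F)(Oc1cc(ccc1)C(=O)[N:1](C)[C@H:7]1[CH2:4][C@H:3]([CH2:8][CH2:2][CH2:5]1)[C:6](=O)Nc1c(C)ncn1C)F`. What happens here is a cyclohexane ring passing out of its chair. The moving atoms are the ring members C3-C8-C2-C5-C7-C4, with the amide carbonyl carbon C6 on C3 and the amide nitrogen N1, which carries a methyl and a benzoyl group, on C7. Behind energies and structures stands a neural network potential, OrbMol v2.

The forecaster read C3 and C7 as separated by C4 alone, placed both substituents on the same face of the ring, and took both large groups to start equatorial, which made the starting chair a true low point. Leaving it, the forecaster reasoned, costs what the unsubstituted ring pays: torsional strain as ring bonds pass through eclipsing near a half-chair-like crest, then partial relief in the twist-boat. The substituents were judged to change this only a little, although the flattening around C7 was thought to press the amide at N1 against neighbouring ring hydrogens and push the barrier up slightly. In the twist-boat, the forecaster pictured the two arms leaning toward each other across C4, where the amide hydrogen on the imidazole side could reach the benzoyl oxygen or the aromatic rings could settle against each other. That contact, along with some added flexibility, was taken to stabilise the end form somewhat. The forecaster committed to a barrier near the parent value and an end point a little below the parent's.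

In the chair, C6 on C3 is equatorial and N1 on C7 is equatorial. C4 lies between the two substituted carbons, and C8, C2 and C5 complete the other side of the ring. The ring sets out as a chair and ends as a twist-boat. The ring's puckering amplitude is 0.59 Å in the chair, 0.64 Å at the saddle and 0.80 Å in the twist-boat. Barriers count from the starting form, as gas-phase electronic energy. The path crests at a barrier of 9.8 kcal/mol. The path started from a single initial conformer. For the barrier the forecast was 10.8 kcal/mol, 1.0 kcal/mol too high. The second minimum sits 5.9 kcal/mol above the first. The forecast of 5.2 kcal/mol for end minus start lay 0.7 kcal/mol too low. The potential approximates ωB97M-V with def2-TZVPD. The twist-boat stands behind a barrier of 3.9 kcal/mol for the way back. The step stops short of the inverted chair, which was not computed.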